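Start with what hangs on the reacting atoms in `C[C@]12C[C@@H:7]3[C@H:2]([CH2:3]1)[C@H:6]23`. C2, C6 and C7 are each a carbon with one hydrogen, and they are bonded to one another in a three-membered ring. C3 is a methylene group that links C2 to the quaternary carbon, the one that carries the methyl group. That quaternary carbon is also bonded to C6 directly, and it reaches C7 through a second methylene group that has no label. The skeleton therefore holds two four-membered rings beside the three-membered one. There is no heteroatom and no double bond anywhere in the molecule.

The product is `C[C@@]12C[CH:7]=[CH:2][C@@H:6]1[CH2:3]2`. To get there, C3-C2 breaks and C3-C6 forms, which moves the methylene group from one ring carbon to its neighbour. C7-C6 breaks as well, and C2-C7 rises to a double bond. What remains is a five-membered ring with one double bond, fused to a three-membered ring made of C3, C6 and the quaternary carbon. At the transition state the reacting atoms form a ring of four atoms.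

From the structures alone, a forecaster tried to say how this would run. The forecaster reasoned that C7-C6 would break first, since it thought this the weakest bond of the cage. Letting that bond stretch should ease two of the three rings at once, in the forecaster's view. The forecaster argued that C3-C2 would break with no such relief if it went first. It reasoned that C3-C6 could form only once C6 had let go of C7. The forecaster expected the methylene shift to come in a later phase, so that the path would run in two stages through one transition state. The forecaster judged the reactant to be rich in stored energy and the product to lie well below it. It reasoned that the transition state should therefore be early and close to the reactant in shape. For the barrier the forecaster reasoned that no group near the reacting atoms would steady a radical or a charge. It thought a figure usual for cage rearrangements of this sort should do.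

Now to the computed path, walked from the reactant end. On the bookkeeping for bonds, the charges are IAO charges and the bond orders are of Wiberg's kind, in the IAO basis. As for the energies, energies are given in electronic energy at B3LYP-D3(BJ)/def2-SVP in the gas phase, unless something else is named, and a barrier is counted from the minimum at the reactant end of the path.

Where along the way does the top sit? The transition state lies at 21% of the stretch of the path in which the bonds change. The atom to watch there is the methylene carbon C3, with its old partner C2 and its new partner C6: at 21% of the stretch of the path in which the bonds change the electronic energy at B3LYP-D3(BJ)/def2-SVP in the gas phase is 83.9 kcal/mol above the minimum at the reactant end of the path, with C3-C6 at 1.75 Å (bond order 0.57), C3-C2 at 2.15 Å (0.36), C7-C6 at 1.50 Å (0.94). On the position of the top: the blind forecast that the transition state would be early does not hold: judged by how far the bond changes have come, the transition state is central.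

How high is the climb? It comes out as a barrier in electronic energy above the minimum at the reactant end of the path at B3LYP-D3(BJ)/def2-SVP in the gas phase that comes to 83.9 kcal/mol. Beside it stands a barrier in electronic energy above the minimum at the reactant end of the path at ωB97M-V/def2-TZVP//B3LYP-D3(BJ)/def2-SVP in the gas phase that comes to 82.1 kcal/mol. The blind forecast of 30.0 kcal/mol for the barrier in electronic energy above the minimum at the reactant end of the path at B3LYP-D3(BJ)/def2-SVP in the gas phase was 53.9 kcal/mol too low.

The next thing to look at is the edge of the old three-membered ring between C6 and C7, and where C3 stands by then. In the calculation, at 75% of the stretch of the path in which the bonds change the electronic energy at B3LYP-D3(BJ)/def2-SVP in the gas phase is 65.0 kcal/mol above the minimum at the reactant end of the path, with C3-C6 at 1.52 Å (bond order 0.92), C3-C2 at 2.63 Å (0.04), C7-C6 at 1.68 Å (0.64). For that ring edge, C7-C6 is half changed at 86% of the stretch of the path in which the bonds change. Set against the bond that the methylene group gives up, along the path C3-C2 changes before C7-C6. Regarding the sequence, the blind forecast that C7-C6 would change before C3-C6 along the path does not hold: along the path C7-C6 lags behind C3-C6. As to the overall shape of the path, the forecast that the path would run in two stages holds: the path runs in two stages through a single transition state, with no minimum between them.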